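The reactant carries a formyl group on its oxygen at one end and a methyl group at the other end of its propyl chain: `C(C[CH3:7])O[CH:1]=[O:9]>>C1C[CH2:7][C@H:1]([OH:9])O1`. In this step, as in every member of its class, a carbon-carbon bond forms, a hydrogen-oxygen bond forms, a carbon-hydrogen bond breaks and a carbon-oxygen double bond becomes a single bond; the members are steps that start from one molecule, all from two public data sets and recomputed here. In the steps of one class the same bonds change and the same ones share an atom; the members have at most 10 non-hydrogen atoms.

What is the reactant, and where are the reacting atoms? It is propyl formate, a single molecule with an open chain. C1 is the formyl carbon: it bears one hydrogen, a double bond to O9 and a single bond to the ester oxygen. C7 is the methyl carbon at the end of the chain, and H7 is one of its three hydrogens. Two methylene groups and the ester oxygen link C7 to C1.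

Which bonds change between these atoms? C7-H7 breaks, and H7 passes to O9 as the new O9-H7 bond forms. C7-C1 forms, and C1-O9 drops to a single bond. In the transition state, C1, O9, H7 and C7 make up a ring of four atoms.

What is new in the product? The molecule `[OH:9][C@H:1]1[CH2:7]CCO1` holds a five-membered ring of four carbons and one oxygen. C1 now bears its hydrogen, the hydroxyl group, the ring oxygen and C7, and it is drawn as a stereocentre. C7 has become a ring methylene.

One level throughout, B3LYP-D3(BJ)/def2-SVP, geometries and harmonic frequencies included; 298.15 K, an ideal gas at 1 atm; in this class one molecule passes through the saddle point; each barrier is taken from the minimum at the reactant end of the path. To reach a free energy of activation the electronic barrier is corrected for zero-point energy, for thermal enthalpy and, through minus the temperature times its change, for entropy. A correction of -2.6 kcal/mol leads from this step's barrier of 88.2 kcal/mol in electronic energy to 85.6 kcal/mol in free energy. The class is counted over 96 steps: their median correction is -2.3 kcal/mol, and four in five of them fall between -3.3 kcal/mol and -1.1 kcal/mol; the step told here lies inside that range. For a further step of the class: its electronic barrier less 2.3 kcal/mol, margin 1.2 kcal/mol: enough in at least four of five counted steps. Checked on this step itself: 85.9 kcal/mol from the rule, 85.6 kcal/mol from the calculation, a distance of 0.3 kcal/mol, inside the margin.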